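What does the saddle point between an aryloxide oxygen and bromomethane look like, and how high does it stand?

The step as drawn is `O=[N+](c1ccc(C(=O)N/N=C/c2cccc([c:8]2[O-:7])C(C)(C)C)cc1)[O-].[CH3:3][Br:1]>>c1([N+](=O)[O-])ccc(cc1)C(=O)N/N=C/c1cccc([c:8]1[O:7][CH3:3])C(C)(C)C.[Br-:1]`.

As drawn, the step is a displacement of halide from an alkyl halide by an aryloxide.

Which bonds have to change? On the left, O7 bears the formal negative charge and is bonded to the ring carbon C8. Call this ion the substrate. C3 is the methyl carbon of the bromomethane, bonded to Br1 and three hydrogens. On the right, O7 is bonded to both C8 and C3, and bromide is a separate ion. Two bonds are at stake: O7-C3 forms and C3-Br1 breaks.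

What sits next to the reacting atoms? C8 is flanked by two ring carbons. One bears a tert-butyl group, and the other bears a side chain with a carbon-nitrogen double bond that runs on to a para-nitrobenzoyl group. C3 carries hydrogens besides the bromine.

How long are the two bonds in question? In the reactants, the calculation yields C3-Br1 at 1.95 Å at the path's reactant end. The saddle point shows lengths of 2.02 Å for O7-C3 and 2.36 Å for C3-Br1 in the transition state. The optimised product has O7-C3 measuring 1.44 Å at the product end.

How far has each bond changed at the transition state? Wiberg bond orders and charges are those of GFN2-xTB. This picture has O7-C3 with a bond order of 0.33 in the transition state and C3-Br1 with a bond order of 0.57.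

And the bond from the ring to the oxygen? The computed structure has C8-O7 with a bond order of 1.32.

Which partner supplies electrons to the other? The substrate has given up charge at the saddle point, and the bromomethane has taken up charge at the transition state.

How high is the saddle point?

The neural network potential OrbMol v2 yielded both energies and geometries.

For the height, values are gas-phase electronic energy, measured from the complex of the two partners, where nothing else is named.

The calculation gives the step a barrier of 16.1 kcal/mol. The path was traced from one starting conformer. The potential approximates ωB97M-V in def2-TZVPD.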